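Trust the drawing only for what it shows. Start at the reactant end of the path, with every bond as drawn on the left of this scheme: `C=C/[CH:2]=[N+:9](/C)[O-:6].C/[N:1]=[CH:4]/CC(F)F>>C=C[C@@H:2]1[N:9](C)[O:6][N:1](C)[C@H:4]1CC(F)F`. The step drawn here, read from left to right, is a 1,3-dipolar cycloaddition of a nitrone to an imine. This way round is one of two ways in which these two partners could add; calculation alone does not settle which way such partners take in an experiment.

Read the left side atom by atom. In the nitrone, C2 carries a vinyl group and is doubly bonded to N9. N9 bears a methyl group and the formal positive charge, and O6, singly bonded to N9, bears the formal negative charge. In the imine, N1 carries a methyl group and is doubly bonded to C4, and C4 carries a difluoroethyl group.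

Now the right side. Two new bonds appear: C2-C4 forms and O6-N1 forms. C2-N9 drops to a single bond, and C4-N1 drops to a single bond. The drawn product holds a five-membered ring of two carbons, two nitrogens and one oxygen. Walking round it from C2 one meets N9, O6, N1 and C4, and then C2 again. The vinyl group stays on C2, the difluoroethyl group stays on C4, and each ring nitrogen keeps its methyl group.

The drawing is silent on cost and on distances, and a sceptic wants both. First the terms of every figure that comes: the level is B3LYP-D3(BJ)/def2-SVP in the gas phase, the energies are given in electronic energy and a barrier is counted from the complex of the two partners, unless something else is named. As for the bonds, bond orders are Wiberg bond orders in the IAO basis and charges are IAO charges.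

How far apart do C2 and C4 stand on the climb, and O6 and N1? Once 25% of the stretch of the path in which the bonds change lies behind, the electronic energy at B3LYP-D3(BJ)/def2-SVP in the gas phase has come to 20.5 kcal/mol above the complex of the two partners; C2-C4 measures 2.32 Å (bond order 0.15), O6-N1 measures 2.33 Å (0.11).

C2 and O6 belong to the nitrone, C4 and N1 to the imine. Where, then, does the transition state lie? The transition state lies at 57% of the stretch of the path in which the bonds change. How far have the bond changes come by that place? Judged by how far the bond changes have come at the transition state, 51% on average (under 40% early, over 60% late), the transition state is central; the per cent of the stretch says where it lies on the way, which is another measure. Along the path the bonds change in one stage.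

How high is that transition state? The calculation gives a barrier of 31.3 kcal/mol above the complex of the two partners, in electronic energy at B3LYP-D3(BJ)/def2-SVP in the gas phase. Beside it stands a barrier of 33.1 kcal/mol above the complex of the two partners, in electronic energy at ωB97M-V/def2-TZVP//B3LYP-D3(BJ)/def2-SVP in the gas phase.

On the way down, what do C2-C4 and O6-N1 measure? Once 97% of the stretch of the path in which the bonds change lies behind, the electronic energy at B3LYP-D3(BJ)/def2-SVP in the gas phase has come to 23.4 kcal/mol above the complex of the two partners; C2-C4 measures 1.59 Å (bond order 0.91), O6-N1 measures 1.63 Å (0.79).

One caution: the path goes on beyond the point at 97% of that stretch: the energy there is still 4.0 kcal/mol above the minimum at the product end of the path. Last comes a reaction energy that comes to 19.4 kcal/mol between the minima at the two ends of the path, in electronic energy at B3LYP-D3(BJ)/def2-SVP in the gas phase.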